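Good morning, everyone. Look at this reaction, `C[C:4](C)([C:2]#[CH:9])[O:5][S@:7](=O)c1cccc(F)c1>>C[C:4](C)=[C:2]=[CH:9][S:7](=O)(c1cccc(F)c1)=[O:5]`, and tell me which bonds have to be made and broken: C9-S7 forms, and C4-O5 breaks. As drawn, from left to right, this step is a [2,3] rearrangement of a propargyl sulfinate to an allenyl sulfone.

Now read the labels with me. On the left, O5 links C4 to S7, and C9 is the terminal carbon of the triple bond C2-C9. On the right, S7 sits on C9 and O5 is a double-bonded oxygen on S7. C4 still carries its two methyl groups, and S7 still carries its oxo oxygen and the fluorophenyl ring. In the drawing, C2-C4 rises to a double bond, O5-S7 rises to a double bond, and the triple bond C2-C9 becomes a double bond. At the transition state, the reacting atoms C2, C4, O5, S7 and C9 form a ring of five atoms.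

So what is open? How high is the barrier? From where do you count it? And what happens to it when you change the level of theory?

Let us fix the convention: what follows is electronic energy at ωB97M-V/def2-TZVP on geometries from B3LYP-D3(BJ)/def2-SVP in the gas phase, with each barrier counted from the reactant at its lowest located minimum, wherever nothing else is named. So how high is it? The calculation gives a barrier that comes to 30.5 kcal/mol above the reactant at its lowest located minimum, in electronic energy at ωB97M-V/def2-TZVP//B3LYP-D3(BJ)/def2-SVP in the gas phase.

Is there another starting point? Yes: take the minimum at the reactant end of the path as your zero. The same saddle point then has a barrier that comes to 30.4 kcal/mol above the minimum at the reactant end of the path, in electronic energy at ωB97M-V/def2-TZVP//B3LYP-D3(BJ)/def2-SVP in the gas phase.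

Now keep the structures and change the level. What does each one give? One set of structures, the saddle point and the minima on both sides as optimised at B3LYP-D3(BJ)/def2-SVP, gives a barrier in electronic energy above the reactant at its lowest located minimum in the gas phase of 29.9 kcal/mol at B3LYP-D3(BJ)/def2-SVP, 35.7 kcal/mol at M06-2X/6-31G(d), 30.3 kcal/mol at PBE0-D3(BJ)/def2-SVP, 29.2 kcal/mol at ωB97X-D/def2-TZVP and 30.5 kcal/mol at ωB97M-V/def2-TZVP.

How far does each move from the level that produced the geometries? With B3LYP-D3(BJ)/def2-SVP as the reference, M06-2X/6-31G(d)//B3LYP-D3(BJ)/def2-SVP gives a barrier, counted from the reactant at its lowest located minimum, that is 5.8 kcal/mol higher, in electronic energy in the gas phase. What about the next one? With B3LYP-D3(BJ)/def2-SVP as the reference, PBE0-D3(BJ)/def2-SVP//B3LYP-D3(BJ)/def2-SVP moves the barrier, counted from the reactant at its lowest located minimum, by no more than 0.4 kcal/mol, in electronic energy in the gas phase: the two values count as about the same. And the third? With B3LYP-D3(BJ)/def2-SVP as the reference, ωB97X-D/def2-TZVP//B3LYP-D3(BJ)/def2-SVP moves the barrier, counted from the reactant at its lowest located minimum, by no more than 0.7 kcal/mol, in electronic energy in the gas phase: the two values count as about the same.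

Finally, where does the step lead? The step shows a reaction energy of -2.0 kcal/mol between the minima at the two ends of the path, in electronic energy at B3LYP-D3(BJ)/def2-SVP in the gas phase. It also shows a reaction energy of -13.4 kcal/mol between the minima at the two ends of the path, in electronic energy at ωB97M-V/def2-TZVP//B3LYP-D3(BJ)/def2-SVP in the gas phase.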